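`[CH:2]#[N+:3][O-:1].C[CH:4]=[O:6]`

Student: When these two molecules join into a ring, how high is the barrier and where does the transition state lie?

Tutor: Let us take it slowly, and begin with the ring of atoms in which the bonds change. Count along it: from C2 to N3, on to O1, across to C4, on to O6, and back to C2, five atoms in all. The reaction as drawn is `[CH:2]#[N+:3][O-:1].C[CH:4]=[O:6]>>C[C@@H:4]1[O:1][N:3]=[CH:2][O:6]1`. On the left, C2 carries one hydrogen and is triply bonded to N3, and N3 carries O1; N3 bears the plus sign of the drawing and O1 the minus sign. In the other molecule, C4 carries a methyl group and one hydrogen and is doubly bonded to O6. The chain of C2, N3 and O1 has C2 and O1 as its ends, and the pair C4 and O6 meets those ends. The step drawn here, read from left to right, is a 1,3-dipolar cycloaddition of a nitrile oxide to a carbonyl group. Two bonds form: C2-O6 and O1-C4. O6-C4 drops to a single bond, and C2-N3 goes from triple to double in the drawing. On the right, the five atoms stand in one ring, with the methyl group on C4, the hydrogen on C2, and N3 doubly bonded to C2.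

Now to the numbers. What follows is electronic energy at B3LYP-D3(BJ)/def2-SVP in the gas phase, with each barrier counted from the complex of the two partners, wherever nothing else is named. Bond orders are Wiberg bond orders in the IAO basis.

Follow the path from the reactant end and keep your eye on C2 and O6, and on O1 and C4. At 24% of the stretch of the path in which the bonds change, the electronic energy at B3LYP-D3(BJ)/def2-SVP in the gas phase is 15.9 kcal/mol above the complex of the two partners, with C2-O6 at 2.12 Å (bond order 0.16), O1-C4 at 2.28 Å (0.17).

Where does the transition state lie? The transition state is reached at 39% of the stretch of the path in which the bonds change. How far have the bond changes come at that point? Judged by how far the bond changes have come at the transition state, 30% on average (under 40% early, over 60% late), the transition state is early; the per cent of the stretch says where it lies on the way, which is another measure. And how high does it stand? Its height comes out as a barrier of 18.6 kcal/mol at B3LYP-D3(BJ)/def2-SVP in the gas phase, in electronic energy, above the complex of the two partners, and right beside it stands a barrier of 19.4 kcal/mol at ωB97M-V/def2-TZVP//B3LYP-D3(BJ)/def2-SVP in the gas phase, in electronic energy, above the complex of the two partners. Along the path the bonds change in one stage.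

Now look again at the same two pairs of atoms, C2 with O6 and O1 with C4. At 96% of the stretch of the path in which the bonds change, the electronic energy at B3LYP-D3(BJ)/def2-SVP in the gas phase is 22.4 kcal/mol below the complex of the two partners, with C2-O6 at 1.38 Å (bond order 1.02), O1-C4 at 1.59 Å (0.85). The point at 96% of that stretch is not the path's end: its energy stands 5.2 kcal/mol above the minimum at the product end of the path. For the step as drawn, the calculation finds a reaction energy of -27.6 kcal/mol at B3LYP-D3(BJ)/def2-SVP in the gas phase, in electronic energy, between the minima at the two ends of the path.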